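Picture what the forecaster had on the desk: two drawn reactants, two drawn products, the list of bonds that change, and nothing else. No geometry, no energy, no bond order. Let us look at the same drawings. The reactants are `C=[CH:5]C` and `[H]/N=[C:4](/C)[N:7](C)N`; the products are `C[NH:7]N` and `[H]/N=[C:4](/C)[C:5](=C)C`. In the one reactant C5 carries H5. In the other, C4 is bonded to N7. In the products the former H5 sits on N7, and C4 is bonded to C5. So two bonds form, C4-C5 and N7-H5, and two bonds break, C5-H5 and N7-C4. The four reacting atoms form a ring of four atoms at the transition state.

What did the forecaster make of that? The forecaster reasoned that a ring of this size would allow only poor orbital overlap. It reasoned that the bond from the vinylic carbon to hydrogen should be strong and not acidic. The forecaster thought that the link from C4 to N7 would be reinforced by conjugation of the nitrogen lone pair with the imine, and that this conjugation would have to be given up. It expected some relief from the double bond of the alkene attacking C4, and from the lone pair on N7, which could accept H5 as a proton. Even so, a very high barrier was expected. The forecaster judged that the bonds gained and the bonds given up should roughly balance, so that the position of the transition state should be central. For the geometry, the forecaster expected the new carbon-carbon bond to be largely formed, somewhat longer than a normal single bond. H5 was expected to be in flight between C5 and N7, with its old bond to carbon stretched.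

The RGD1 data set gives the saddle point and the energies: electronic energies at B3LYP-D3/TZVP in the gas phase, each side as the set optimised it, each molecule on its own. Ours, on the set's geometries, are the bond orders (Wiberg, IAO basis) and the IAO charges, at B3LYP-D3(BJ)/def2-SVP. The set assigned the saddle point to this reaction with a trained classifier, and it reports no path followed from it at a DFT level.

Where do you look now? At the new carbon-carbon contact. The optimised saddle point has C4-C5 measuring 2.30 Å at the transition state. On that distance: the forecast of 1.65 Å for C4-C5 is 0.65 Å shorter than the calculated value. And the hydrogen? The same structure shows C5-H5 measuring 1.77 Å. The forecast of 1.40 Å for C5-H5 is 0.37 Å shorter than the calculated value. The other two edges of the ring come out with N7-H5 measuring 1.09 Å and N7-C4 measuring 1.61 Å.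

How far has each bond changed? For the two bonds to hydrogen, C5-H5 has made 81% of its change in bond order, and N7-H5 has made 71% of its change in bond order. For the two bonds at C4, C4-C5 has made 28% of its change in bond order, and N7-C4 has made 32% of its change in bond order. On average the four forming and breaking bonds stand at 53% of their change in bond order. As to where that puts the saddle point, the blind forecast that the transition state would be central holds: the saddle point is central.

Now the energies. The balance between the two sides is a reaction energy of 5.0 kcal/mol. For the way back the calculation has a reverse barrier above the separate products that comes to 73.3 kcal/mol. How high is the forward climb? The data set reports a barrier of 78.4 kcal/mol above the separate reactants. For this height, the blind forecast of 80.0 kcal/mol for the barrier lies 1.6 kcal/mol over the calculated value and counts as a hit.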